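Let us begin with what the drawing gives us: `N#C[C@H:4]1[C:9](=O)[CH:6]=[C:3]1F`. This is a four-membered ring. C4 carries a hydrogen and the cyano group, C9 next to it carries the carbonyl oxygen, C6 carries a hydrogen, and C3 carries the fluorine. C3 and C6 are joined by the ring's double bond, and C3 is also bonded to C4.

Now we write the change: `N#C[C@H:4]1[C:9](=O)[CH:6]=[C:3]1F>>N#C/[CH:4]=[C:3](\F)[CH:6]=[C:9]=O`. C9-C4 breaks and the ring opens. C9-C6 rises to a double bond, C3-C4 rises to a double bond, and C6-C3 drops to a single bond. The new double bond carries the cyano group at C4 and the fluorine at C3, and here is our fork. The Z-alkene path gives `N#C/C=C(\F)C=C=O`, and the E-alkene path gives `N#C/C=C(/F)C=C=O`. Both paths make the same bond changes from the same reactant, and they go by these two names.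

What would we foresee from the drawings alone? The forecaster reasoned that the paths would differ in the sense of rotation at C4. It pictured the cyano group turning outward on the Z-alkene path. The forecaster argued that an inward group would be pushed into the end of the opening chain. It thought that the linear cyano group would gain little from the inward place. It judged that the hydrogen would be the natural group to go inward. It reasoned that a cis relation between the cyano group and the small fluorine would cost almost nothing. The forecaster expected that the Z-alkene path would have the lower barrier, and it also guessed the size of the gap.

What follows is electronic energy at ωB97M-V/def2-TZVP on geometries from B3LYP-D3(BJ)/def2-SVP in the gas phase wherever nothing else is named, with each barrier counted from the reactant at its lowest located minimum. The blind forecast that the Z-alkene path would have the lower barrier holds: the barrier in electronic energy above the reactant at its lowest located minimum at ωB97M-V/def2-TZVP//B3LYP-D3(BJ)/def2-SVP in the gas phase on the Z-alkene path, 18.6 kcal/mol, is lower than that on the E-alkene path, 20.3 kcal/mol. On the size of the gap, the blind forecast of 2.0 kcal/mol for the gap by which the Z-alkene path would lie below the other, both barriers taken in electronic energy above the reactant at its lowest located minimum at ωB97M-V/def2-TZVP//B3LYP-D3(BJ)/def2-SVP in the gas phase, came out 0.3 kcal/mol too large, which counts as a hit.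

Now we walk each path out to its transition state. The bond orders are of Wiberg's kind, in the IAO basis, at B3LYP-D3(BJ)/def2-SVP. We look along the bond that opens the ring and find C9-C4 measuring 2.13 Å at the Z-alkene transition state, and C9-C4 stands at 57% of its change in bond order. Turning to the other path, we find C9-C4 measuring 2.16 Å at the E-alkene transition state, and C9-C4 stands at 60% of its change in bond order.

With both paths drawn out, we return to the two barriers. The Z-alkene path is favoured over the E-alkene path, of the paths computed, and the barrier in electronic energy above the reactant at its lowest located minimum at ωB97M-V/def2-TZVP//B3LYP-D3(BJ)/def2-SVP in the gas phase of the E-alkene path lies 1.7 kcal/mol above that of the Z-alkene path.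

How do the two transition states stand side by side at the bond that opens? The share of its change in bond order that C9-C4 has made at the Z-alkene transition state, 57%, and that at the E-alkene transition state, 60%, are about the same. And where does each one stand along its path? The transition state is central in both paths.

And the two products? The reaction energy in electronic energy between the separate, relaxed molecules of the two sides at ωB97M-V/def2-TZVP//B3LYP-D3(BJ)/def2-SVP in the gas phase on the Z-alkene path, -8.3 kcal/mol, is higher than that on the E-alkene path, -10.1 kcal/mol.

What do the two barriers look like with the method that gave the geometries? The barrier in electronic energy above the reactant at its lowest located minimum at B3LYP-D3(BJ)/def2-SVP in the gas phase on the E-alkene path, 17.6 kcal/mol, is higher than that on the Z-alkene path, 14.6 kcal/mol.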